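`C[C:2]#[N+:1][O-:5].C[C:3](c1ncco1)=[O:8]`

Let us start with what has to be made: C2-O8 and O5-C3 are the two new bonds, and the whole step is written as `C[C:2]#[N+:1][O-:5].C[C:3](c1ncco1)=[O:8]>>C[C:2]1=[N:1][O:5][C@@:3](C)(c2ncco2)[O:8]1`. We break no bond outright. As drawn, O8-C3 drops to a single bond and C2-N1 drops to a double bond.

On the left we have `C[C:2]#[N+:1][O-:5]`, with C2 triple-bonded to N1, the positive charge on N1 and the negative charge on O5. C2 also carries a methyl group. Its partner is `C[C:3](=[O:8])c1ncco1`, where C3 holds a methyl group and a five-membered ring, and is double-bonded to O8. That ring contains one nitrogen and one oxygen, and it stays as it is in the drawing. Both formal charges are gone in `C[C:2]1=[N:1][O:5][C@@:3](C)(c2ncco2)[O:8]1`, which carries a new five-membered ring. Going round that new ring we meet C2, N1, O5, C3 and O8, and C3 now holds both O5 and O8 along with its methyl group and the other ring.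

The step drawn here, read from left to right, is a 1,3-dipolar cycloaddition of a nitrile oxide to a carbonyl group.

Let us fix our terms for the path: the level is B3LYP-D3(BJ)/def2-SVP in the gas phase and the energies are given in electronic energy, unless something else is named; a barrier is counted from the complex of the two partners. For the changing bonds, the bond orders are of Wiberg's kind, in the IAO basis and the charges are IAO charges. The path has a single stage. We walk it from the reactant end, with our eyes on C2 and O8, and on O5 and C3.

Where does the transition state lie? The transition state comes at 39% of the stretch of the path in which the bonds change. We put our finger on C2-O8 and O5-C3 there: 39% into the stretch of the path in which the bonds change, the electronic energy at B3LYP-D3(BJ)/def2-SVP in the gas phase stands at 17.9 kcal/mol above the complex of the two partners; C2-O8 is 1.92 Å long (bond order 0.34), O5-C3 is 2.18 Å long (0.26).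

How high is the climb to this point? The climb comes out as a 17.9 kcal/mol barrier in electronic energy above the complex of the two partners at B3LYP-D3(BJ)/def2-SVP in the gas phase. Beside it stands a 17.9 kcal/mol barrier in electronic energy above the complex of the two partners at ωB97M-V/def2-TZVP//B3LYP-D3(BJ)/def2-SVP in the gas phase.

How far have the bond changes come at the transition state? Judged by how far the bond changes have come at the transition state, 30% on average (under 40% early, over 60% late), the transition state is early; the per cent of the stretch says where it lies on the way, which is another measure.

Next we look at C2-O8 and O5-C3 once more: 99% into the stretch of the path in which the bonds change, the electronic energy at B3LYP-D3(BJ)/def2-SVP in the gas phase stands at 17.4 kcal/mol below the complex of the two partners; C2-O8 is 1.38 Å long (bond order 1.01), O5-C3 is 1.54 Å long (0.85). The point at 99% of that stretch is not the path's end: its energy stands 3.4 kcal/mol above the minimum at the product end of the path. The calculation gives a reaction energy of -20.8 kcal/mol in electronic energy between the minima at the two ends of the path at B3LYP-D3(BJ)/def2-SVP in the gas phase. On the same geometries the more reliable ωB97M-V/def2-TZVP gives this step a reaction energy of -31.4 kcal/mol.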